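`C1CC1[C:9]#[N+:6][O-:7].CCO[C:4]#[CH:5]`

Two bonds have to be made, C9-C5 and O7-C4, and the drawing marks none as broken. The whole change as drawn is `C1CC1[C:9]#[N+:6][O-:7].CCO[C:4]#[CH:5]>>CCO[c:4]1[o:7][n:6][c:9](C2CC2)[cH:5]1`.

On the left stands `C1CC1[C:9]#[N+:6][O-:7]`. Here C9 carries the cyclopropyl ring and is joined by a triple bond to N6, N6 bears the formal positive charge, and O7, at the end of the chain, bears the formal negative charge. Beside it stands `CCO[C:4]#[CH:5]`. Here C4 carries the ethoxy group, C5 carries a hydrogen, and a triple bond joins C4 to C5. The atoms C9 and O7 are the two ends of the chain of three atoms, and C5 and C4 are the two ends of the triple bond, so the two new bonds tie end to end and close a ring.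

On the right stands `CCO[c:4]1[o:7][n:6][c:9](C2CC2)[cH:5]1`. Read around its ring, O7 is bound to C4 and to N6, N6 to C9, C9 to C5, and C5 to C4. These atoms make a five-membered ring, with the cyclopropyl ring on C9, the ethoxy group on C4 and the hydrogen on C5.

As drawn, from left to right, this step is a 1,3-dipolar cycloaddition of a nitrile oxide to an alkyne.

The path is read from the reactant end. Unless the sentence names something else, read every energy as electronic energy at B3LYP-D3(BJ)/def2-SVP in the gas phase and every barrier as measured from the complex of the two partners. Bond orders are Wiberg bond orders in the IAO basis. The two pairs of atoms to watch are C9 with C5 and O7 with C4: at 2% of the stretch of the path in which the bonds change, the electronic energy at B3LYP-D3(BJ)/def2-SVP in the gas phase is 11.2 kcal/mol above the complex of the two partners, with C9-C5 at 2.44 Å (bond order 0.09), O7-C4 at 2.76 Å (0.05).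

Where on this stretch does the transition state lie? The transition state comes at 17% of the stretch of the path in which the bonds change. How far have the bond changes come there? Judged by how far the bond changes have come at the transition state, 16% on average (under 40% early, over 60% late), the transition state is early; the per cent of the stretch says where it lies on the way, which is another measure.

How high is that transition state? The calculation gives a barrier of 14.3 kcal/mol at B3LYP-D3(BJ)/def2-SVP in the gas phase, in electronic energy, above the complex of the two partners. Beside it stands a barrier of 17.3 kcal/mol at ωB97M-V/def2-TZVP//B3LYP-D3(BJ)/def2-SVP in the gas phase, in electronic energy, above the complex of the two partners.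

Do the two new bonds change together or one after the other? Along the path O7-C4 lags behind C9-C5. In numbers, C9-C5 reaches half of its change at 35% of the stretch of the path in which the bonds change, and O7-C4 reaches half of its change at 62% of that stretch. The path runs in one stage.

What do C9-C5 and O7-C4 look like further along the stretch? At 48% of the stretch of the path in which the bonds change, the electronic energy at B3LYP-D3(BJ)/def2-SVP in the gas phase is 8.0 kcal/mol below the complex of the two partners, with C9-C5 at 1.67 Å (bond order 0.87), O7-C4 at 2.31 Å (0.43). From the point at 48% of that stretch the energy has 75.9 kcal/mol yet to fall to the minimum at the product end of the path. The calculation gives a reaction energy of -83.9 kcal/mol at B3LYP-D3(BJ)/def2-SVP in the gas phase, in electronic energy, between the minima at the two ends of the path.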